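`CC[C:6]#[N+:9][N-:7]C.N#CC[N:8]=[CH2:2]`

Start with the two bonds you have to make, C6-N8 and N7-C2, and read them off the reaction as drawn: `CC[C:6]#[N+:9][N-:7]C.N#CC[N:8]=[CH2:2]>>CC[C:6]1=[N:9][N:7](C)[CH2:2][N:8]1CC#N`. As drawn, from left to right, this step is a 1,3-dipolar cycloaddition of a nitrile imine to an imine.

Now go through the left-hand side with me, atom by atom. You have a chain of three atoms, C6, N9 and N7. C6 carries an ethyl group, N7 carries a methyl group, and N9 stands between the two. N9 bears the formal plus charge and N7 the formal minus charge. The bond C6-N9 is drawn triple here.

Then look at the second molecule. Its reacting part is the double bond N8-C2. C2 is a plain methylene end, and N8 carries the cyanomethyl group, which is drawn alike on both sides of the arrow.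

Now go to the right-hand side. C6 has a new bond to N8 and N7 has a new bond to C2, so a ring closes. You can count it round: C6, N9, N7, C2, N8, which makes five atoms. The ring carries no formal charges, and you can check that on your own drawing: the plus on N9 and the minus on N7 are gone. C6-N9 is drawn double in the ring, and N8-C2 drops to a single bond. The ethyl group stays on C6, the methyl group stays on N7, and the cyanomethyl group stays on N8.

Those are the structures; now you need numbers. Barriers are counted from the complex of the two partners; unless something else is named they are given in electronic energy, in the gas phase, at B3LYP-D3(BJ)/def2-SVP. By bond order is meant the Wiberg bond order in the IAO basis.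

The atoms to watch along the path are C6 and N8, and N7 and C2. At 26% of the stretch of the path in which the bonds change the electronic energy at B3LYP-D3(BJ)/def2-SVP in the gas phase is 6.8 kcal/mol above the complex of the two partners, with C6-N8 at 2.57 Å (bond order 0.08), N7-C2 at 2.36 Å (0.16).

Where does the transition state lie? The transition state comes at 45% of the stretch of the path in which the bonds change.

How high is it? You are looking at a barrier of 9.2 kcal/mol in electronic energy above the complex of the two partners at B3LYP-D3(BJ)/def2-SVP in the gas phase. Right beside it stands a barrier of 10.5 kcal/mol in electronic energy above the complex of the two partners at ωB97M-V/def2-TZVP//B3LYP-D3(BJ)/def2-SVP in the gas phase.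

How far have the two forming bonds come there? The two forming bonds have made 27% of their change in bond order at the transition state, on average: by that measure (under 40% early, over 60% late) it is early; where it lies on the way, in per cent of the stretch, is another measure. The path has a single stage.

How do C6-N8 and N7-C2 stand on the other side of the saddle point? At 97% of the stretch of the path in which the bonds change the electronic energy at B3LYP-D3(BJ)/def2-SVP in the gas phase is 39.0 kcal/mol below the complex of the two partners, with C6-N8 at 1.54 Å (bond order 0.96), N7-C2 at 1.47 Å (0.97). At 97% of that stretch the path is not yet at its end: the energy there lies 12.6 kcal/mol above the minimum at the product end of the path. The calculation gives a reaction energy in electronic energy between the minima at the two ends of the path at B3LYP-D3(BJ)/def2-SVP in the gas phase that comes to -51.6 kcal/mol.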